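Bonds to make, read off `C[CH:9]=[N+:1]=[N-:2].c1ccc(C[C:3]#[CH:5])nc1>>C[C@H:9]1[N:1]=[N:2][C:3](Cc2ccccn2)=[CH:5]1`: C9-C5 and N2-C3, both new on the product side; no bond is lost outright as drawn. The step drawn here, read from left to right, is a 1,3-dipolar cycloaddition of a diazo compound to an alkyne.

Left side, the diazo compound `C[CH:9]=[N+:1]=[N-:2]`: C9 carries a methyl group and one hydrogen and is double-bonded to N1, which has the formal plus charge; N2, at the end of the chain, has the formal minus charge. Then the alkyne `[CH:5]#[C:3]Cc1ccccn1`: C5 is the terminal carbon with its hydrogen, and C3 carries a methylene group that links it to a pyridine ring, at the ring carbon next to the ring nitrogen. Right side, one neutral molecule, `C[C@@H:9]1[CH:5]=[C:3](Cc2ccccn2)[N:2]=[N:1]1`: a ring of five atoms, C9, N1, N2, C3, C5 in that order. C9-N1 drops to a single bond. C5-C3, triple in the alkyne, is a double bond in the ring. Regiochemistry as drawn: C9 is bonded to the terminal C5, and N2 to C3, the carbon with the substituent. C9 has four single bonds, to the methyl group, its hydrogen, N1 and C5, and is a stereocentre, drawn as one enantiomer.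

Both levels are run on one set of geometries, from B3LYP-D3(BJ)/def2-SVP; reaction energies are differences between the separate, relaxed molecules of the two sides; the energies are electronic, in the gas phase. From M06-2X/def2-TZVP to ωB97M-V/def2-TZVP this step's reaction energy goes from -54.2 kcal/mol to -59.4 kcal/mol: the reaction energy shifts by -5.2 kcal/mol. For this class (479 counted steps), the median shift is -5.3 kcal/mol and eight of ten fall between -6.2 kcal/mol and -4.4 kcal/mol; this step, one of those counted, lies inside that span. For a further step in this class, take 5.3 kcal/mol off the value at M06-2X/def2-TZVP, and the result estimates its reaction energy at ωB97M-V/def2-TZVP, give or take 0.9 kcal/mol (how far the span above reaches from its median); the margin is on the shift between the two levels alone, not on how accurate either level is. On this step: -54.2 kcal/mol less 5.3 kcal/mol gives -59.5 kcal/mol, against -59.4 kcal/mol at ωB97M-V/def2-TZVP, 0.1 kcal/mol away, inside the margin.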